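`C[Si](C)(C)OC[CH2:6][N+:2]#[C-:9]>>C[Si](C)(C)OC[CH2:6][C:9]#[N:2]`

`C1CCC(C[CH2:6][N+:2]#[C-:9])C1>>C1CCC(C[CH2:6][C:9]#[N:2])C1`

Read from left to right, both reactions drawn here are of one class: each is a rearrangement of an isocyanide to a nitrile.

The trimethylsiloxy member and the cyclopentyl member share the same reacting end: methylene carbon C6 is bonded to N2, and N2 is triply bonded to the terminal carbon C9, with a formal positive charge on N2 and a formal negative charge on C9. In one step, C6-C9 forms and C6-N2 breaks, while N2 and C9 stay joined by a triple bond. C6 is bonded to one unlabelled methylene carbon, and that carbon bears the one group that differs; the group therefore stands on the atom next to C6. In the trimethylsiloxy member, this group is attached through oxygen, which is bonded to a silicon atom carrying three methyl groups. In the cyclopentyl member, it is a saturated five-membered carbon ring, attached through one ring carbon. Each product is a nitrile, with C6 bonded to C9 of a cyano group that ends in N2 and with no formal charges.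

One set of geometries, from B3LYP-D3(BJ)/def2-SVP, serves both levels; two barriers that lie 1.0 kcal/mol or less apart count as too close to call; the kind of energy and the medium stay the same throughout: electronic energy, in the gas phase; for either member a barrier is the height above the reactant at its lowest located minimum.

At B3LYP-D3(BJ)/def2-SVP, the trimethylsiloxy member has a barrier of 44.2 kcal/mol and the cyclopentyl member one of 43.1 kcal/mol: the cyclopentyl member has the lower one, by 1.1 kcal/mol.

For the trimethylsiloxy member the barrier at ωB97M-V/def2-TZVP is 38.6 kcal/mol, for the cyclopentyl member it is 37.6 kcal/mol; the gap, 1.0 kcal/mol, is too close to call.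

The change from B3LYP-D3(BJ)/def2-SVP to ωB97M-V/def2-TZVP moves the trimethylsiloxy member's barrier by -5.6 kcal/mol and the cyclopentyl member's by -5.5 kcal/mol; taken as the cyclopentyl member's barrier less the trimethylsiloxy member's, the gap is -1.1 kcal/mol at B3LYP-D3(BJ)/def2-SVP and -1.0 kcal/mol at ωB97M-V/def2-TZVP, a move of 0.1 kcal/mol.

Across 134 counted pairs of 132 reactions in this class, the median size of a barrier's move is 5.0 kcal/mol, that of a gap's move 0.1 kcal/mol; 0.3 kcal/mol or less holds for eight of ten gaps; where the gap is called at B3LYP-D3(BJ)/def2-SVP, in 17 pairs, the order holds at ωB97M-V/def2-TZVP in 7, turns in none and is too close to call in 10; this pair is one of those counted.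

For a further pair of this class, the gap at ωB97M-V/def2-TZVP is usually found within 0.3 kcal/mol of the gap at B3LYP-D3(BJ)/def2-SVP; against a gap's 0.1 kcal/mol, a barrier's own median move is 5.0 kcal/mol: twice as much or more; none of these numbers says how accurate either level is.

This pair's own move of the gap, 0.1 kcal/mol, lies within the 0.3 kcal/mol of eight in ten; the order of the two is called at B3LYP-D3(BJ)/def2-SVP and too close to call at ωB97M-V/def2-TZVP.

How often such an estimate holds was counted on some computed cases of the class; for further cases it may hold less often.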